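`C[SiH:5](C)[O:4]/[C:1](C(F)(F)F)=[CH:6]\[C:3](CC#N)=[O:2]`

A trifluoromethyl group stands on C1 and a cyanomethyl group on C3 in the reaction as drawn, `C[SiH:5](C)[O:4]/[C:1](C(F)(F)F)=[CH:6]\[C:3](CC#N)=[O:2]>>C[SiH:5](C)[O:2]/[C:3](CC#N)=[CH:6]\[C:1](C(F)(F)F)=[O:4]`. The step drawn here, read from left to right, is a 1,5-shift of a silyl group between the two oxygens of a silyl enol ether of a 1,3-dicarbonyl compound. In the reactant, the silicon atom Si5 carries two methyl groups and one hydrogen, and its remaining bond runs to O4. O4 is the enol oxygen. It is bonded to C1, which also bears the trifluoromethyl group and is joined by a double bond to C6. C6 carries one hydrogen, and a single bond links it to C3. C3 is the carbonyl carbon of a ketone: it holds O2 by a double bond, and its other substituent is the cyanomethyl group, a methylene carbon that carries the cyano group. O2 is bonded to C3 alone in the reactant. The chain O4, C1, C6, C3, O2 thus links the oxygen that holds the silicon to the oxygen that receives it, and its two inner ends differ in what they bear: the trifluoromethyl group on one carbon, the cyanomethyl group on the other.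

Two of the changing bonds are bonds to silicon: O2-Si5 forms and O4-Si5 breaks. The other changes lie within the chain. C3-C6 rises to a double bond, and C1-O4 rises to a double bond. O2-C3 drops to a single bond, and C6-C1 drops to a single bond. Neither the trifluoromethyl group nor the cyanomethyl group has a bond that changes, and the methyl groups and the hydrogen on Si5 stay on silicon. What is new in the product is a silyl enol ether on the cyanomethyl side and a trifluoromethyl ketone on the other: C3 now bears the silylated oxygen O2, and C1 bears O4 as its carbonyl oxygen.

In this class one molecule passes through the saddle point; level, geometries and harmonic frequencies: B3LYP-D3(BJ)/def2-SVP; an ideal gas, 298.15 K, 1 atm; barriers count from the reactant at its lowest located minimum. From electronic to Gibbs free energy a barrier adds three changes: zero-point energy, thermal enthalpy, and entropy times minus the temperature. This reaction's barrier: 12.1 kcal/mol in electronic energy, 11.5 kcal/mol in free energy; the correction is -0.6 kcal/mol. 106 reactions counted for the class: a median correction of +1.2 kcal/mol, four in five between +0.4 kcal/mol and +2.2 kcal/mol; here it lies under that range. For a further reaction of the class: its electronic barrier plus 1.2 kcal/mol, margin 1.0 kcal/mol: enough in at least four of five counted reactions. Here: 13.3 kcal/mol by the sum, 11.5 kcal/mol by the calculation: 1.8 kcal/mol apart, outside the margin.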